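Look at `[CH:6]#[N+:8][O-:5].COC(=O)[C:4](CO)=[CH2:7]>>COC(=O)[C@@:4]1(CO)[O:5][N:8]=[CH:6][CH2:7]1` and name the bonds that have to be made: C6-C7 and O5-C4. The step drawn here, read from left to right, is a 1,3-dipolar cycloaddition of a nitrile oxide to an alkene. Which bonds are gone? None: every pair of atoms joined on the left is still joined on the right.

What do you have on the left? The nitrile oxide `[CH:6]#[N+:8][O-:5]` is a chain of three heavy atoms: C6 carries one hydrogen and a triple bond to N8, and N8, with a formal plus charge, carries O5, with a formal minus charge. The alkene `[CH2:7]=[C:4](CO)C(=O)OC` has a terminal methylene group, C7, double-bonded to C4, and C4 bears a methyl ester group and a hydroxymethyl group.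

On the right stands one molecule, `COC(=O)[C@:4]1(CO)[CH2:7][CH:6]=[N:8][O:5]1`. Its five-membered ring runs C4, O5, N8, C6, C7 and back to C4. In that ring, C7-C4 drops to a single bond, and C6-N8, triple on the left, is a double bond. What has become of the formal charges? Both are gone: N8 and O5 are neutral as drawn. And C4? It now carries four different groups, O5, C7, the ester group and the hydroxymethyl group, and the product is drawn with a defined configuration at that atom.

Both levels are run on one set of geometries, from B3LYP-D3(BJ)/def2-SVP; all energies are electronic energies in the gas phase; reaction energies are differences between the separate, relaxed molecules of the two sides. This step's reaction energy reads -43.1 kcal/mol at B3LYP-D3(BJ)/def2-SVP and -49.3 kcal/mol at ωB97M-V/def2-TZVP: the reaction energy shifts by -6.2 kcal/mol. Over 1,539 counted steps of this class, the shift has its median at -7.2 kcal/mol; -9.6 kcal/mol to -5.8 kcal/mol holds eight of ten; this step is among those counted and lies inside that span. For a further step of this class, take 7.2 kcal/mol off the value at B3LYP-D3(BJ)/def2-SVP, and the result estimates its reaction energy at ωB97M-V/def2-TZVP, give or take 2.4 kcal/mol, that span's farthest reach from its median; that margin is on the change of level alone. For this step the rule yields -43.1 kcal/mol less 7.2 kcal/mol, that is -50.3 kcal/mol; at ωB97M-V/def2-TZVP the calculation gives -49.3 kcal/mol; 1.0 kcal/mol apart, inside the margin.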